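Look at which groups sit on and next to the reacting atoms in this reaction: `ClC(Cl)(Cl)[C:1]([O:9][C@H:3](Cc1ccccc1)[CH:8]=[CH2:6])=[NH:4]>>ClC(Cl)(Cl)[C:1](=[O:9])[NH:4][CH2:6]/[CH:8]=[CH:3]\Cc1ccccc1`. The step drawn here, read from left to right, is a [3,3]-sigmatropic rearrangement of an allylic imidate to an amide (the Overman type). What do you find at C1 on the left? C1 carries a trichloromethyl group and is bonded to O9 by a single bond and to N4 by a double bond, and N4 bears one hydrogen. Where does O9 lead? O9 is bonded to C3, a stereocentre as drawn, which carries a hydrogen and a benzyl group. C3 is also bonded to C8, the inner carbon of a vinyl group whose methylene end is C6. Which bonds change? N4-C6 forms and O9-C3 breaks. C1-O9 rises to a double bond and N4-C1 drops to a single bond. On the carbon side, C3-C8 rises to a double bond and C8-C6 drops to a single bond. What does the saddle point look like? The reacting atoms there form a ring of six atoms, in a chair. And what is new in the product? C1 is now a carbonyl carbon, N4 is an amide nitrogen bearing the methylene carbon C6, and C3 has no stereocentre left: it bears one hydrogen and the benzyl group, which is drawn cis to C6 across the new double bond. Counted from the reactant at its lowest located minimum: electronic energies, gas phase, geometries from B3LYP-D3(BJ)/def2-SVP throughout. 31.5 kcal/mol at B3LYP-D3(BJ)/def2-SVP, 30.7 kcal/mol at B3LYP-D3(BJ)/def2-TZVP: this step's barrier moves by -0.8 kcal/mol between the two. Among the 211 steps of its class computed alike the median move is -1.4 kcal/mol; between -2.4 kcal/mol and 0.0 kcal/mol lie eight of ten: this step lies inside that span. What carries over to a next step computed alike is the barrier at B3LYP-D3(BJ)/def2-SVP plus the class's median, with an allowance of 1.4 kcal/mol, as an estimate of the barrier at B3LYP-D3(BJ)/def2-TZVP: eight of ten or more of the counted steps lay inside. With nothing added this step's barriers at B3LYP-D3(BJ)/def2-SVP and at B3LYP-D3(BJ)/def2-TZVP lie 0.8 kcal/mol apart; once the median is added the distance is 0.6 kcal/mol (the sum: 30.1 kcal/mol): within the allowance. This step is one of the 211 steps counted. On the same geometries the more reliable ωB97M-V/def2-TZVP gives this step a barrier of 37.9 kcal/mol.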